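Drawn as `CO[C:4]1=[N:5][C@H:7](OC(F)(F)F)[CH2:9]1>>CO[C:4](/[N:5]=[CH:7]\OC(F)(F)F)=[CH2:9]`, the reactant carries a methoxy group on C4 and a trifluoromethoxy group on C7, and these two carbons are linked through the methylene C9 on one side and through N5 on the other. The ring as drawn has four members, three carbons and one nitrogen. C7 is drawn as a stereocentre in the reactant and as a doubly bonded carbon in the product, where the methoxy group remains on C4 and C9 has become a methylene end.

As drawn, from left to right, this step is a four-electron ring opening of a 1-azetine.

Read from the two structures, C9-C7 breaks, C9-C4 rises to a double bond, N5-C7 rises to a double bond and C4-N5 drops to a single bond. The bond orders are of Wiberg's kind, in the IAO basis and the charges are IAO charges, at B3LYP-D3(BJ)/def2-SVP. The drawing leaves several matters open. How far has C9-C7 stretched at the saddle point, how far have the changes in order gone with it, and which end of the breaking bond takes up electrons?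

The optimised structures show a C9-C7 distance of 1.56 Å at the reactant end of the path and a C9-C7 distance of 2.24 Å at the transition state. The same bond appears in the bond orders as C9-C7 with a bond order of 0.47, and C9-C7 stands at 58% of its change in bond order. What of the three remaining bonds at this structure? The optimised geometry carries C9-C4 with a bond order of 1.31, N5-C7 with a bond order of 1.37 and C4-N5 with a bond order of 1.35. Where between reactant and product does the saddle point lie? This is a central transition state. Does anything interrupt the way from one end to the other? The path has a single stage.

Turning to the electrons, along the path one meets C9 with a charge of -0.31 e at the reactant end of the path and C9 with a charge of -0.41 e at the transition state. On the other side of the breaking bond stand C7 with a charge of 0.20 e at the reactant end of the path and C7 with a charge of 0.24 e at the transition state.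

How high is the climb to this structure? Here, energies are given in electronic energy at B3LYP-D3(BJ)/def2-TZVP//B3LYP-D3(BJ)/def2-SVP in the gas phase, unless something else is named, and a barrier is counted from the minimum at the reactant end of the path. On the geometries optimised at B3LYP-D3(BJ)/def2-SVP, the saddle point's and those of the minima on both sides, the barrier in electronic energy above the minimum at the reactant end of the path in the gas phase comes to 42.4 kcal/mol at B3LYP-D3(BJ)/def2-SVP, 47.9 kcal/mol at M06-2X/6-311+G(d,p), 48.0 kcal/mol at M06-2X/6-31G(d), 48.9 kcal/mol at ωB97X-D/def2-SVP and 42.2 kcal/mol at B3LYP-D3(BJ)/def2-TZVP. Does a change of medium alter the climb? Going from the gas phase to the SMD (solvation model based on density) continuum model of toluene at B3LYP-D3(BJ)/def2-SVP, in electronic energy, raises the barrier, counted from the reactant at its lowest located minimum, by 1.8 kcal/mol. For the more detailed comparison with a second medium, going from the gas phase to the SMD (solvation model based on density) continuum model of acetonitrile at B3LYP-D3(BJ)/def2-SVP, in electronic energy, raises the barrier, counted from the reactant at its lowest located minimum, by 3.0 kcal/mol. Where, finally, does the step end? The open-chain product lies at the close of the path, with a reaction energy in electronic energy between the minima at the two ends of the path at B3LYP-D3(BJ)/def2-TZVP//B3LYP-D3(BJ)/def2-SVP in the gas phase that comes to 1.2 kcal/mol.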